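`CN(C)C(=O)[C@@H]1C[C@H:5]2[CH:6]=[N:8][C@:2]1(C)[N:9]=[N:1]2>>CN(C)C(=O)[C@@H]1C[CH:5]=[CH:6][N:8]=[C:2]1C.[N:1]#[N:9]`

`C[C@@:2]12CC[C@@H:5]([CH:6]=[N:8]1)[N:1]=[N:9]2>>C[C:2]1=[N:8][CH:6]=[CH:5]CC1.[N:1]#[N:9]`

Taken from left to right as drawn, each of the two reactions is a retro-Diels-Alder loss of dinitrogen from the bridged adduct of an azine and an alkene or allene.

The dimethylcarbamoyl member and the hydrogen member share one core on the left-hand side: a bicycle with the bridgeheads C2, which carries a methyl group, and C5, which carries a hydrogen. Three bridges of two atoms each join these bridgeheads: N9 and N1, doubly bonded to each other; N8 and C6, also doubly bonded to each other; and a pair of unlabelled ring carbons. The right-hand side of each member holds two molecules: dinitrogen and a six-membered ring with N8 as its one nitrogen, its ring atoms running C2, N8, C6, C5 and then two further carbons. In both reactions C2-N9 and N1-C5 break, and N9-N1 is a triple bond in dinitrogen. C2-N8 rises to a double bond, C5-C6 rises to a double bond, and C6-N8 drops to a single bond. The one group that is changed sits on the unlabelled ring carbon bonded to C2: the dimethylcarbamoyl member carries the dimethylcarbamoyl group there, the hydrogen member a hydrogen. On both sides that carbon is next to C2, with a methylene between it and C5.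

A difference of 1.0 kcal/mol or less is too close to call; above that, the lower reaction energy is the more negative or less positive one; right-hand side less left-hand side, taken between the separate, relaxed molecules of the two sides: that is either member's reaction energy; the four numbers rest on the structures optimised at B3LYP-D3(BJ)/def2-SVP; the four reaction energies are electronic energies, computed for the gas phase. For the reaction energy at B3LYP-D3(BJ)/def2-SVP the calculation returns -32.8 kcal/mol for the dimethylcarbamoyl member and -31.6 kcal/mol for the hydrogen member, so that the dimethylcarbamoyl member lies 1.2 kcal/mol lower. At ωB97M-V/def2-TZVP, -35.9 kcal/mol is computed as the reaction energy of the dimethylcarbamoyl member, -34.3 kcal/mol as that of the hydrogen member; the difference comes to 1.6 kcal/mol, and the lower value belongs to the dimethylcarbamoyl member. The hydrogen member's reaction energy less the dimethylcarbamoyl member's equals the energy of an exchange on paper, in which the hydrogen member's reaction runs forwards and the dimethylcarbamoyl member's backwards. From B3LYP-D3(BJ)/def2-SVP to ωB97M-V/def2-TZVP, -3.1 kcal/mol is the shift of the dimethylcarbamoyl member's reaction energy and -2.7 kcal/mol that of the hydrogen member's: the difference goes from +1.2 kcal/mol to +1.6 kcal/mol, a change of 0.4 kcal/mol. For 416 counted pairs from 385 reactions of the class, the median shift of a reaction energy is 3.1 kcal/mol in size, the median change of a difference 0.2 kcal/mol; eight in ten differences change by 0.5 kcal/mol or less; ranking is possible at B3LYP-D3(BJ)/def2-SVP for 191 pairs: at ωB97M-V/def2-TZVP the ranking comes out the same in 168, opposite in none, too close to call in 23; this pair was itself counted for the class. In the case of one more pair from this class, take the difference at ωB97M-V/def2-TZVP to be its value at B3LYP-D3(BJ)/def2-SVP: within 0.5 kcal/mol of that value eight times out of ten; the ranking is kept in 168 of 191 ranked pairs; for a single reaction energy the median shift is 3.1 kcal/mol: at least twice a difference's 0.2 kcal/mol; what is measured is the change of level, not the error of either level. For this pair the rule is off by 0.4 kcal/mol, a miss within the 0.5 kcal/mol that covers eight pairs in ten; the ranking is the same both times: the dimethylcarbamoyl member lies lower at B3LYP-D3(BJ)/def2-SVP and at ωB97M-V/def2-TZVP.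

How often such an estimate holds was counted on some computed cases of the class; for further cases it may hold less often.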